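`CCC[CH2:2][C:8]Cl`

The bond H2-C8 has to form and the bond H2-C2 has to break. The hydrogen named H2 sits on C2 on the left of the arrow and on C8, the neighbouring carbon, on the right. The reaction as drawn is `CCC[CH2:2][C:8]Cl>>CCC/[CH:2]=[CH:8]/Cl`. The step drawn here, read from left to right, is a 1,2-shift of hydrogen in a singlet carbene.

Read the two sides atom by atom. On the left, C8 carries the chlorine and a single bond to C2, and it holds no hydrogen. C2 carries H2, a second hydrogen and the propyl chain. On the right, C8 carries the chlorine and the former H2, while C2 carries one hydrogen and the propyl chain. C2-C8 rises to a double bond. Counted on C8, the hydrogens go from none to one; counted on C2, they go from two to one. The chlorine stays on C8 and the chain stays on C2. The propyl chain is a bystander in the drawing: none of its carbons carries a label.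

The path from left to right can now be followed, with energies and bond orders beside the structures. Unless something else is named, an energy here is an electronic energy at B3LYP-D3(BJ)/def2-SVP in the gas phase, and a barrier is counted from the minimum at the reactant end of the path. The bond orders are of Wiberg's kind, in the IAO basis.

The atoms to look at are H2, C2 and C8. 1% into the stretch of the path in which the bonds change, the electronic energy at B3LYP-D3(BJ)/def2-SVP in the gas phase stands at 2.2 kcal/mol above the minimum at the reactant end of the path; H2-C8 is 1.84 Å long (bond order 0.10), H2-C2 is 1.13 Å long (0.82).

How high does the climb from the reactant go? The calculation finds a barrier in electronic energy above the minimum at the reactant end of the path at B3LYP-D3(BJ)/def2-SVP in the gas phase that comes to 9.4 kcal/mol. Beside it stands a barrier in electronic energy above the minimum at the reactant end of the path at ωB97M-V/def2-TZVP//B3LYP-D3(BJ)/def2-SVP in the gas phase that comes to 8.6 kcal/mol.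

Where does the transition state lie? The transition state lies at 52% of the stretch of the path in which the bonds change.

Which lengths and bond orders do H2-C8 and H2-C2 have at that place? 52% into the stretch of the path in which the bonds change, the electronic energy at B3LYP-D3(BJ)/def2-SVP in the gas phase stands at 9.4 kcal/mol above the minimum at the reactant end of the path; H2-C8 is 1.33 Å long (bond order 0.45), H2-C2 is 1.30 Å long (0.46).

How far have these two bonds changed there, counted by bond order? The two forming and breaking bonds have made 46% of their change in bond order at the transition state, on average: by that measure (under 40% early, over 60% late) it is central; where it lies on the way, in per cent of the stretch, is another measure.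

Along the path the bonds change in one stage.

Beyond the transition state, the atoms to look at are again H2, C2 and C8. 99% into the stretch of the path in which the bonds change, the electronic energy at B3LYP-D3(BJ)/def2-SVP in the gas phase stands at 18.3 kcal/mol below the minimum at the reactant end of the path; H2-C8 is 1.13 Å long (bond order 0.89), H2-C2 is 1.77 Å long (0.05).

The point at 99% of that stretch is not the path's end: its energy stands 43.0 kcal/mol above the minimum at the product end of the path. The step as a whole has a reaction energy of -61.3 kcal/mol in electronic energy between the minima at the two ends of the path at B3LYP-D3(BJ)/def2-SVP in the gas phase.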